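Start with what the drawing shows: `[CH:7]#[N+:4][S-:6].C/[CH:8]=[N:2]/c1ccc([N+](=O)[O-])cc1>>C[C@H:8]1[CH:7]=[N:4][S:6][N:2]1c1ccc([N+](=O)[O-])cc1`. C8 carries a methyl group and one hydrogen, and N2 carries a benzene ring with a nitro group at the position opposite the nitrogen. C7 carries one hydrogen. N4 stands between C7 and S6, with a formal positive charge on N4 and a formal negative charge on S6. Partner A is `[CH:7]#[N+:4][S-:6]`, which bears N4, S6 and C7, and partner B is `C/[CH:8]=[N:2]/c1ccc([N+](=O)[O-])cc1`, which bears N2 and C8.

As drawn, from left to right, this step is a 1,3-dipolar cycloaddition of a nitrile sulfide to an imine. This way round is one of two ways in which these two partners could add; calculation alone does not settle which way such partners take in an experiment.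

Two bonds form: C7-C8 and S6-N2. The product as drawn holds a five-membered ring. C8-N2 drops to a single bond, and C7-N4 is drawn triple on the left and double on the right.

What has to be known about the saddle point? Its geometry comes next: how long are the two new bonds there? The optimised structure, with a single imaginary frequency of 465i cm-1, has 2.03 Å for C7-C8 and 2.77 Å for S6-N2 at the transition state. The finished ring has C7-C8 at 1.52 Å at the product end of the path and S6-N2 at 1.76 Å.

Lengths need a yardstick for progress: charges are IAO charges and bond orders are Wiberg bond orders in the IAO basis, at B3LYP-D3(BJ)/def2-SVP. Which new bond has come further? C7-C8 has made 41% of its change in bond order at the transition state, and S6-N2 has made 24% of its change in bond order. Along the path S6-N2 lags behind C7-C8. Where on the path does this saddle point lie? The saddle point is early, and the path has a single stage.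

Energies enter now, and energies are given in free energy (harmonic, 1 M) at ωB97M-V/def2-TZVP//B3LYP-D3(BJ)/def2-SVP in the gas phase and a barrier is counted from the complex of the two partners, unless something else is named. Which partner gives electrons? The frontier orbitals offer one answer: the gap from the HOMO of partner A to the LUMO of partner B at B3LYP-D3(BJ)/def2-SVP, 3.8 eV, is smaller than the gap from the HOMO of partner B to the LUMO of partner A at B3LYP-D3(BJ)/def2-SVP, 6.3 eV. The calculation also shows S6 with a charge of -0.11 e at the reactant end of the path and S6 with a charge of 0.15 e at the transition state.

What does it cost to bend each partner into shape? The electronic distortion energy of partner B at B3LYP-D3(BJ)/def2-SVP in the gas phase, 9.4 kcal/mol, is smaller than that of partner A, 16.0 kcal/mol.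

How high is the barrier? The calculation gives a 26.0 kcal/mol barrier at ωB97M-V/def2-TZVP//B3LYP-D3(BJ)/def2-SVP in the gas phase, in free energy (harmonic, 1 M), above the complex of the two partners. And where does the step end? Its balance is a -22.2 kcal/mol reaction energy at ωB97M-V/def2-TZVP//B3LYP-D3(BJ)/def2-SVP in the gas phase, in free energy (harmonic, 1 M), between the minima at the two ends of the path.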